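`C[C:7](C)=[CH2:4].Fc1cc(F)cc([C:6](=[O:5])[O:1][OH:10])c1>>C[C:7]1(C)[CH2:4][O:10]1.Fc1cc(F)cc([C:6]([OH:5])=[O:1])c1`

`C[C:7](Cl)=[CH2:4].Fc1cc(F)cc([C:6](=[O:5])[O:1][OH:10])c1>>C[C@:7]1(Cl)[CH2:4][O:10]1.Fc1cc(F)cc([C:6]([OH:5])=[O:1])c1`

The two reactions shown share their class: either one, taken from left to right as drawn, is an epoxidation of an alkene by a peracid (the Prilezhaev reaction).

Both reactions have the same peracid on the left-hand side: its carbon C6 carries the double-bonded oxygen O5 and the chain of O1, O10 and H10, and its aromatic ring bears two fluorines. Beside it stands an alkene in which the methylene carbon C4 is doubly bonded to C7: `C=C(C)C` in the methyl member, `C=C(C)Cl` in the chloro member.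

The right-hand side of each reaction holds an epoxide and a carboxylic acid. The epoxide is a three-membered ring of two carbons and one oxygen: `C[C:7]1(C)[CH2:4][O:10]1` in the methyl member, `C[C@:7]1(Cl)[CH2:4][O:10]1` in the chloro member. Its ring atoms are C4, C7 and O10. The acid, the same in both reactions, has O1 as its double-bonded oxygen and O5 as the oxygen that carries H10.

In both reactions, C4-O10, C7-O10 and H10-O5 are new bonds on the right-hand side, while O10-H10 and O10-O1 are lost. C4-C7 drops to a single bond, O1-C6 rises to a double bond and C6-O5 drops to a single bond.

The one group changed is on C7: a methyl group in the methyl member, a chloro group in the chloro member. On both sides it sits directly on C7, an atom whose bonds change. On the left-hand side C7 is the alkene carbon joined to C4; on the right-hand side it is the ring carbon joined to C4 and O10.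

Structures are not part of the comparison: reactants and products are those optimised at B3LYP-D3(BJ)/def2-SVP for both levels; lower means further towards the negative; at 1.0 kcal/mol or less apart, two reaction energies are too close to call; the four reaction energies are electronic energies, computed for the gas phase; both reaction energies are defined alike: the difference between the separate, relaxed molecules of the two sides, with the left-hand side subtracted.

The methyl member's reaction energy at M06-2X/def2-TZVP amounts to -55.6 kcal/mol, the chloro member's to -54.2 kcal/mol: the methyl member is lower in reaction energy by 1.4 kcal/mol.

At ωB97M-V/def2-TZVP, -52.4 kcal/mol is computed as the reaction energy of the methyl member, -51.4 kcal/mol as that of the chloro member; with a difference of 1.0 kcal/mol no lower member is named.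

The chloro member's reaction energy less the methyl member's equals the energy of an exchange on paper, in which the chloro member's reaction runs forwards and the methyl member's backwards.

On going from M06-2X/def2-TZVP to ωB97M-V/def2-TZVP the reaction energy of the methyl member shifts by +3.2 kcal/mol, the one of the chloro member by +2.8 kcal/mol: the difference goes from +1.4 kcal/mol to +1.0 kcal/mol, a change of 0.4 kcal/mol.

For this class the count runs over 756 pairs, which draw on 492 reactions: one reaction energy shifts by 3.1 kcal/mol and a pair's difference by 0.2 kcal/mol (median sizes); in eight pairs out of ten the difference changes by 0.4 kcal/mol at most; 420 pairs can be ranked at M06-2X/def2-TZVP, and at ωB97M-V/def2-TZVP the ranking is unchanged in 391, reversed in none and lost, as too close, in 29; the pairs counted for the class include this pair.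

Looking ahead to the next pair of this class, take the difference as it stands at M06-2X/def2-TZVP and use that value at ωB97M-V/def2-TZVP: eight pairs out of ten stay within 0.4 kcal/mol; of the 420 ranked pairs the ranking survives in 391; for a single reaction energy the median shift is 3.1 kcal/mol: at least twice a difference's 0.2 kcal/mol; the counts compare one setting with the other and give no verdict on either level.

This pair: a change of 0.4 kcal/mol in the difference, within the 0.4 kcal/mol that covers eight pairs in ten; and a ranking is possible at M06-2X/def2-TZVP (the methyl member lower) but not at ωB97M-V/def2-TZVP.

How often such an estimate holds was counted on some computed cases of the class; for further cases it may hold less often.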